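`CO/[CH:8]=[CH:9]/[CH:6]=[CH2:5].COC(=O)[CH:1]=[CH2:7]`

Two bonds have to be made, C5-C7 and C8-C1, and nothing is cut outright. The partners are the diene `C=C/C=C/OC` and the alkene `C=CC(=O)OC`, and with labels the step is `CO/[CH:8]=[CH:9]/[CH:6]=[CH2:5].COC(=O)[CH:1]=[CH2:7]>>COC(=O)[C@@H:1]1[C@@H:8](OC)[CH:9]=[CH:6][CH2:5][CH2:7]1`.

What can be read from the drawings alone? C5 is the methylene end of the diene, and C8 is the end that carries the methoxy group. C7 is the methylene end of the alkene, and C1 carries the ester group. C5-C7 forms, and C8-C1 forms, so a ring closes. Inside the diene, C5-C6 drops to a single bond and C9-C8 drops to a single bond, while C6-C9 rises to a double bond. In the alkene, C7-C1 drops to a single bond. At the saddle point the reacting atoms form a ring of six atoms, the diene is s-cis, and the approach is exo. The product is `COC(=O)[C@H]1CCC=C[C@@H]1OC`.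

That settles the connectivity. How high is the saddle point, and against what is the height counted? A convention has to be fixed ahead of any energy: what follows is electronic energy at B3LYP-D3(BJ)/def2-SVP in the gas phase wherever nothing else is named, with each barrier counted from the separated molecules. The saddle point and the minima on both sides were optimised at that level, and every other level is a single point on those structures. On its own geometries the calculation gives a 9.0 kcal/mol barrier in electronic energy above the separated molecules at B3LYP-D3(BJ)/def2-SVP in the gas phase. And what does ring closure return? The calculation gives a reaction energy of -39.9 kcal/mol in electronic energy between the separate, relaxed molecules of the two sides at B3LYP-D3(BJ)/def2-SVP in the gas phase.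

How much does the barrier move if the functional stays and only the basis set is exchanged? The calculation finds that going from B3LYP-D3(BJ)/def2-SVP to B3LYP-D3(BJ)/def2-TZVP//B3LYP-D3(BJ)/def2-SVP, in electronic energy in the gas phase, raises the barrier, counted from the separated molecules, by 4.3 kcal/mol. For the reaction energy the same change gives a reaction energy of -33.1 kcal/mol in electronic energy between the separate, relaxed molecules of the two sides at B3LYP-D3(BJ)/def2-TZVP//B3LYP-D3(BJ)/def2-SVP in the gas phase.

What happens if the basis set stays and the functional is exchanged? For one such functional, going from B3LYP-D3(BJ)/def2-SVP to M06-2X/def2-SVP//B3LYP-D3(BJ)/def2-SVP, in electronic energy in the gas phase, raises the barrier, counted from the separated molecules, by 3.4 kcal/mol. Its reaction energy comes out as a reaction energy of -44.9 kcal/mol in electronic energy between the separate, relaxed molecules of the two sides at M06-2X/def2-SVP//B3LYP-D3(BJ)/def2-SVP in the gas phase.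

And the remaining functional? Here the calculation finds that going from B3LYP-D3(BJ)/def2-SVP to ωB97M-V/def2-SVP//B3LYP-D3(BJ)/def2-SVP, in electronic energy in the gas phase, raises the barrier, counted from the separated molecules, by 3.8 kcal/mol. For the ring closure it gives a reaction energy of -48.9 kcal/mol in electronic energy between the separate, relaxed molecules of the two sides at ωB97M-V/def2-SVP//B3LYP-D3(BJ)/def2-SVP in the gas phase.

Where do the four barriers stand side by side? According to the calculation, with the saddle point and the minima on both sides kept as optimised at B3LYP-D3(BJ)/def2-SVP, the barrier in electronic energy above the separated molecules in the gas phase comes to 13.4 kcal/mol at B3LYP-D3(BJ)/def2-TZVP, 12.4 kcal/mol at M06-2X/def2-SVP, 12.8 kcal/mol at ωB97M-V/def2-SVP and 9.0 kcal/mol at B3LYP-D3(BJ)/def2-SVP. Outside that comparison, ωB97M-V/def2-TZVP, which benchmarks usually find more accurate, gives this step a barrier of 16.5 kcal/mol and a reaction energy of -42.4 kcal/mol on the same geometries.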